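Look at what is drawn. The fluoro member starts from `C[C:7]1=[C:6](Br)[C@@:5]2(F)[C:8](=O)[O:10][C@@H:11]1[CH:9]=[CH:2]2` and the trifluoromethyl member from `C[C:7]1=[C:6](Br)[C@@:5]2(C(F)(F)F)[C:8](=O)[O:10][C@@H:11]1[CH:9]=[CH:2]2`. Which groups sit on the reacting atoms? C5 carries the group that varies: fluorine in one member, trifluoromethyl in the other. C5 is also bonded to C2, to the carbonyl carbon C8 of the lactone, and to C6, which bears the bromine. At the other end of the lactone bridge, O10 is bonded to C11, and C11 carries a hydrogen beside its links to C7 and C9. C7 carries the methyl group. Now read the step for the fluoro member: `C[C:7]1=[C:6](Br)[C@@:5]2(F)[C:8](=O)[O:10][C@@H:11]1[CH:9]=[CH:2]2>>O=[C:8]=[O:10].C[c:7]1[cH:11][cH:9][cH:2][c:5](F)[c:6]1Br`. The trifluoromethyl member runs the same way: `C[C:7]1=[C:6](Br)[C@@:5]2(C(F)(F)F)[C:8](=O)[O:10][C@@H:11]1[CH:9]=[CH:2]2>>O=[C:8]=[O:10].C[c:7]1[cH:11][cH:9][cH:2][c:5](C(F)(F)F)[c:6]1Br`. Two bonds break, C5-C8 and C11-O10. Carbon dioxide leaves, and the ring of C2, C5, C6, C7, C9 and C11 ends as a benzene ring. The change sits on an atom that loses a bond.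

What would you guess from the drawings alone? The forecaster reasoned that fluorine would sit comfortably on pyramidal C5 and less well on a flat ring carbon. That comfort should raise the barrier of the fluoro member. The forecaster pictured the trifluoromethyl group wedged between C6 and C8. Stretching C5-C8 and flattening C5 should ease that. The forecaster expected the trifluoromethyl member to have the lower barrier, and it guessed a size for the gap.

What follows is electronic energy at ωB97M-V/def2-TZVP on geometries from B3LYP-D3(BJ)/def2-SVP in the gas phase wherever nothing else is named, with each barrier counted from the reactant at its lowest located minimum. The blind forecast that the trifluoromethyl member would have the lower barrier does not hold: the barrier in electronic energy above the reactant at its lowest located minimum at ωB97M-V/def2-TZVP//B3LYP-D3(BJ)/def2-SVP in the gas phase for the trifluoromethyl member, 21.0 kcal/mol, is higher than that for the fluoro member, 19.5 kcal/mol. As for the size of the gap, the blind forecast of 1.5 kcal/mol for the gap by which the trifluoromethyl member would lie below the other, both barriers taken in electronic energy above the reactant at its lowest located minimum at ωB97M-V/def2-TZVP//B3LYP-D3(BJ)/def2-SVP in the gas phase, came out 3.0 kcal/mol too large. Read from the fluoro member, the barrier in electronic energy above the reactant at its lowest located minimum at ωB97M-V/def2-TZVP//B3LYP-D3(BJ)/def2-SVP in the gas phase of the fluoro member lies 1.5 kcal/mol below that of the trifluoromethyl member.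

Now go to each transition state. The bond orders are of Wiberg's kind, in the IAO basis and the charges are IAO charges, at B3LYP-D3(BJ)/def2-SVP. How do C5-C8 and C11-O10 stand against each other in each member? At the transition state of the fluoro member, C5-C8 is less advanced than C11-O10. At the transition state of the trifluoromethyl member, C5-C8 is less advanced than C11-O10. Across the pair, the two members are about the same in the mean share of their change in bond order that the two breaking bonds have made, the charge on C11, the charge on O10 and the synchronicity, all at the transition state.

What sits on the two ends of C5-C8? Start at C5, the atom with the varied group. The charge on C5 at the transition state of the fluoro member, 0.24 e, is more positive than that at the transition state of the trifluoromethyl member, -0.10 e. At the other end of that bond, the fluoro member has 0.51 e on C8 at the transition state of the fluoro member, and the trifluoromethyl member has 0.53 e on C8 at the transition state of the trifluoromethyl member.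

Where does the step end? Both members finish as carbon dioxide and a benzene ring that keeps its varied group. The reaction energy in electronic energy between the separate, relaxed molecules of the two sides at ωB97M-V/def2-TZVP//B3LYP-D3(BJ)/def2-SVP in the gas phase for the trifluoromethyl member, -45.3 kcal/mol, is higher than that for the fluoro member, -46.6 kcal/mol.

Finally, turn to the method that supplied the geometries. The barrier in electronic energy above the reactant at its lowest located minimum at B3LYP-D3(BJ)/def2-SVP in the gas phase for the trifluoromethyl member, 15.9 kcal/mol, is higher than that for the fluoro member, 14.5 kcal/mol.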